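Student: How high is the barrier when an alkane hands two hydrogens to a nitrogen-nitrogen double bond, and how close can one get to it from the drawings alone?

Let us begin with what the forecaster could see. It had the drawn structures, the list of bonds that change, the method and the medium, and the questions to be answered. It had no energy, no distance and no bond order from the calculation. The reaction as drawn is `C[CH:6](C)[CH3:7].[H]/[N:4]=[N:9]\N>>C[C:6](C)=[CH2:7].N[NH:9][NH2:4]`. To fix the names, partner A is `C[CH:6](C)[CH3:7]`, which bears H7, C6, C7 and H6, and partner B is `[H]/[N:4]=[N:9]\N`, which bears N4 and N9.

Anyone can read the bookkeeping off the drawing. H6 sits on C6, the carbon that carries two methyl groups, and H7 sits on the neighbouring C7. C6-H6 breaks and C7-H7 breaks. On the other molecule, H6-N4 forms and H7-N9 forms. N9 is the nitrogen that bears the amino group. The six reacting atoms close a ring at the transition state, and what leaves that ring is `C=C(C)C` and `NNN`.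

Now the reasoning from the structures. The forecaster pictured both hydrogens crossing in one cyclic transition state. It reasoned that the alkane should be a reluctant source of hydrogen, because its bonds from carbon to hydrogen were thought to be strong. The forecaster judged that the new double bond between the carbons would repay only part of that cost. It thought the two new bonds from nitrogen to hydrogen would help, but it expected them to fall short of balancing the account. The forecaster therefore expected the step to cost energy overall, and it concluded that the transition state should lie late. To the forecaster, late meant that C6-H6 would be stretched beyond a normal bond while H6-N4 should be near its final length. It also argued that the amino group would push electron density into the double bond, which it thought would make the barrier higher still. The methyl groups on C6 were expected to help slightly. From an intrinsic barrier for this kind of exchange and the expected cost of running it in this direction, the forecaster inferred a high barrier.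

Then the calculation. Start with the geometry of the ring. The saddle point shows lengths of 1.15 Å for H6-N4 and 1.35 Å for H7-N9 and 1.53 Å for C6-H6 and 1.31 Å for C7-H7 at the transition state. For the scale of these values, the calculation gives a C6-H6 distance of 1.10 Å at the reactant end of the path and an H6-N4 distance of 1.03 Å at the product end of the path. The motion across the saddle point carries a single imaginary frequency of 1382i cm-1.

How far has each bond come? A word on terms: by bond order is meant the Wiberg bond order in the IAO basis, by charge the IAO charge, at B3LYP-D3(BJ)/def2-SVP. For the pair around H6, the calculation gives that C6-H6 has made 71% of its change in bond order at the transition state and that H6-N4 has made 70% of its change in bond order. For the pair around H7, it gives that C7-H7 has made 48% of its change in bond order and that H7-N9 has made 47% of its change in bond order. Over the whole ring, on average the four forming and breaking bonds stand at 59% of their change in bond order. The calculation also gives a synchronicity of 0.87 at the transition state, and the path has a single stage.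

Now the energies, with the convention stated once: barriers are counted from the separated molecules; unless something else is named they are given in electronic energy, in the gas phase, at ωB97M-V/def2-TZVP//B3LYP-D3(BJ)/def2-SVP. The calculation gives a 57.6 kcal/mol barrier in electronic energy above the separated molecules at ωB97M-V/def2-TZVP//B3LYP-D3(BJ)/def2-SVP in the gas phase. For the overall balance it gives a reaction energy of 14.7 kcal/mol in electronic energy between the separate, relaxed molecules of the two sides at ωB97M-V/def2-TZVP//B3LYP-D3(BJ)/def2-SVP in the gas phase. Where does the cost of the climb sit? The calculation splits it between the two molecules: the 63.5 kcal/mol of electronic energy to distort partner A, the 16.4 kcal/mol of electronic energy to distort partner B and the electronic interaction energy of -31.4 kcal/mol between them add up to the barrier of 48.5 kcal/mol in electronic energy above the separated molecules at B3LYP-D3(BJ)/def2-SVP in the gas phase.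

That leaves the items one by one. On the height of the barrier: the blind forecast of 38.0 kcal/mol for the barrier in electronic energy above the separated molecules at ωB97M-V/def2-TZVP//B3LYP-D3(BJ)/def2-SVP in the gas phase came out 19.6 kcal/mol too low. On the place of the transition state along the path: the blind forecast that the transition state would be late does not hold: the transition state is central. On the breaking bond at C6: the blind forecast of 1.45 Å for C6-H6 at the transition state came out 0.08 Å too short, which counts as a hit. On the forming bond at N4: the forecast of 1.30 Å for H6-N4 came out 0.15 Å too long, which counts as a hit.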